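Which bonds change in the step `C[N:4]1[C@H](C=O)[CH2:3]1>>C[NH+:4]1[C@H](C=O)[CH-:3]1`, and what barrier and what correction belong to it? Sorted by what happens to the bonds, this step stands with steps that start from one molecule, from two public data sets, recomputed at one level, in which likewise a hydrogen-nitrogen bond forms and a carbon-hydrogen bond breaks. Of a structure only the changing bonds, and which of them have an atom in common, decide on membership; 9 non-hydrogen atoms is the largest member's size. Nitrogen N4 carries a methyl group and stands in a three-membered ring with carbon C3 and a third ring carbon. C3 is a methylene carbon: its two hydrogens include H3, and its other bonds are to N4 and to the third ring carbon. That third ring carbon is a stereocentre, bonded to both N4 and C3, and it carries one hydrogen and a formyl group. In the reactant N4 is neutral, with three bonds, all to carbon, and a lone pair; C3 is neutral as well. H3 is the atom common to both changing bonds: the C3-H3 bond breaks and the N4-H3 bond forms in the same step, and N4 and C3 are directly bonded to each other as drawn. In the product, N4 bears the methyl group, the former H3 and the two ring carbons, with a formal positive charge; C3 bears one remaining hydrogen and a formal negative charge. B3LYP-D3(BJ)/def2-SVP for energies, geometries and harmonic frequencies alike, an ideal gas at 298.15 K and 1 atm; in this class one molecule passes through the saddle point, and barriers count from the minimum at the reactant end of the path. A Gibbs free energy of activation adds to the electronic barrier the changes in zero-point energy, thermal enthalpy and, times minus the temperature, entropy. This step's barrier is 70.2 kcal/mol in electronic energy and 66.5 kcal/mol in free energy: a correction of -3.7 kcal/mol. By itself the entropy term is -0.4 kcal/mol: on one molecule's way to the saddle point, translation and nearly all rotation stay as they were. Over 197 counted steps of the class: a median correction of -3.7 kcal/mol, -4.4 kcal/mol to -3.0 kcal/mol for four in five; this step's correction lies inside that range. With 3.7 kcal/mol taken off, the electronic barrier met the barrier in free energy within 0.7 kcal/mol in at least four of five counted steps; the same serves for a further step of the class. Checked on this step itself: 66.5 kcal/mol from the rule, 66.5 kcal/mol from the calculation, a distance of 0.0 kcal/mol, inside the margin.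

How often such an estimate holds was counted on some computed cases of the class; for further cases it may hold less often.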